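`C[C:3]1(C)[CH:4]=[CH:7][CH:2]=[C:5](c2cccc(F)c2)[S:1]1`

Let us start with the ring as drawn on the board. It has six atoms, and sulfur, S1, is one of them. On one side S1 is bonded to C3, the saturated ring carbon, which carries two methyl groups. On the other side S1 is bonded to C5, which carries a phenyl ring with a fluorine in the meta position. Between C3 and C5 run C4, C7 and C2, with a double bond between C4 and C7 and another between C2 and C5. Now we write out the whole step, left to right: `C[C:3]1(C)[CH:4]=[CH:7][CH:2]=[C:5](c2cccc(F)c2)[S:1]1>>C[C:3](C)=[CH:4]/[CH:7]=[CH:2]\[C:5](c1cccc(F)c1)=[S:1]`.

As drawn, from left to right, this step is a six-electron ring opening of a 2H-thiopyran, in which the bond from sulfur to the saturated ring carbon breaks, to an open-chain thiocarbonyl compound with a cis middle double bond.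

Let us read the two sides atom by atom. S1-C3 breaks, and the ring is gone. S1-C5 rises to a double bond, which leaves S1 at one end of the chain as the thiocarbonyl sulfur. C3-C4 rises to a double bond, and the two methyl groups stay on C3 at the other end. C4-C7 drops to a single bond, C7-C2 rises to a double bond, and C2-C5 drops to a single bond. The phenyl ring stays on C5 on both sides of the arrow.

The saddle point and the minima on both sides were optimised at B3LYP-D3(BJ)/def2-SVP, and every other level we use today is a single point on those geometries. So we have three questions for the board. How high is the saddle point at the level of these geometries? How far does that number differ at each of the other levels? And what is the reaction energy at each?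

Barriers are counted from the reactant at its lowest located minimum; unless something else is named they are given in electronic energy, in the gas phase, at B3LYP-D3(BJ)/def2-SVP. For the climb to the saddle point, the calculation has a barrier of 25.3 kcal/mol at B3LYP-D3(BJ)/def2-SVP in the gas phase, in electronic energy, above the reactant at its lowest located minimum. Beside it we write a 13.7 kcal/mol reaction energy at B3LYP-D3(BJ)/def2-SVP in the gas phase, in electronic energy, between the reactant and the product, each at its lowest located minimum.

Our next level leaves out the dispersion term. Here we find a barrier of 24.9 kcal/mol at B3LYP/def2-SVP//B3LYP-D3(BJ)/def2-SVP in the gas phase, in electronic energy, above the reactant at its lowest located minimum. The opened chain comes with a 9.8 kcal/mol reaction energy at B3LYP/def2-SVP//B3LYP-D3(BJ)/def2-SVP in the gas phase, in electronic energy, between the reactant and the product, each at its lowest located minimum. At B3LYP-D3(BJ)/def2-SVP, in electronic energy, the D3(BJ) dispersion term moves the barrier, counted from the reactant at its lowest located minimum, by 0.4 kcal/mol, which counts as about the same.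

What do we get on changing the functional, with dispersion kept? We write down a barrier of 29.4 kcal/mol at PBE0-D3(BJ)/def2-SVP//B3LYP-D3(BJ)/def2-SVP in the gas phase, in electronic energy, above the reactant at its lowest located minimum. The product side now stands at an 18.5 kcal/mol reaction energy at PBE0-D3(BJ)/def2-SVP//B3LYP-D3(BJ)/def2-SVP in the gas phase, in electronic energy, between the reactant and the product, each at its lowest located minimum. Going from B3LYP-D3(BJ)/def2-SVP to PBE0-D3(BJ)/def2-SVP//B3LYP-D3(BJ)/def2-SVP, in electronic energy in the gas phase, raises the barrier, counted from the reactant at its lowest located minimum, by 4.1 kcal/mol.

One level remains on our list, and it differs from the geometry's own level in functional and in basis set at once. For the saddle point we note a barrier of 31.8 kcal/mol at M06-2X/def2-TZVP//B3LYP-D3(BJ)/def2-SVP in the gas phase, in electronic energy, above the reactant at its lowest located minimum. For the product we note an 18.8 kcal/mol reaction energy at M06-2X/def2-TZVP//B3LYP-D3(BJ)/def2-SVP in the gas phase, in electronic energy, between the reactant and the product, each at its lowest located minimum. Going from B3LYP-D3(BJ)/def2-SVP to M06-2X/def2-TZVP//B3LYP-D3(BJ)/def2-SVP, in electronic energy in the gas phase, raises the barrier, counted from the reactant at its lowest located minimum, by 6.5 kcal/mol.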